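In `C=C[CH2:6][C:3](=[C:1]=N)[NH2:4]>>[H]/N=[C:1](/[C-:3]=[NH2+:4])[CH2:6]C=C`, the reactant carries two groups on C3: an amino group through N4 and an allyl group through its methylene end, C6. A class here gathers steps in which the same bonds change; in this step a carbon-carbon bond forms, a carbon-carbon bond breaks, a carbon-nitrogen single bond becomes a double bond and a carbon-carbon double bond becomes a single bond; its fellow members are steps that start from one molecule, from a public data set, recomputed here. Of a structure only the changing bonds, and which of them have an atom in common, decide on membership; 10 non-hydrogen atoms is the largest member's size.

The reactant is one open-chain molecule. Besides these two groups, C3 holds a double bond to C1 and bears no hydrogen. C1 stands in the middle of a cumulated pair of double bonds: one runs to C3, the other to a terminal nitrogen bearing one hydrogen. C1 has no hydrogen and no carbon substituent of its own. Beyond C6, the allyl group ends in a terminal carbon-carbon double bond, whose atoms carry no labels.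

Between the two drawn structures, C6-C3 breaks and C6-C1 forms, which places the allyl group on C1. C3-C1 drops to a single bond, and C3-N4 rises to a double bond. At the saddle point, C6, C1 and C3 form a three-membered ring, with N4 outside it. The product is drawn with formal charges: C3, now bonded only to C1 and N4, carries a formal negative charge, and N4, bearing two hydrogens, carries a formal positive charge.

The two barriers are taken from the minimum at the reactant end of the path; one level serves throughout, B3LYP-D3(BJ)/def2-SVP in the gas phase, for geometries and harmonic frequencies too; in this class one molecule passes through the saddle point. To the electronic barrier is added the change in zero-point energy, the energy that a molecule's vibrations keep even at absolute zero. For this step the calculation gives 48.9 kcal/mol in electronic energy and 46.9 kcal/mol with zero-point energy: its correction is -2.0 kcal/mol. Among 110 steps of this class the correction runs from -2.6 kcal/mol to -1.6 kcal/mol in four cases of five, with -2.0 kcal/mol as its median; the step told here lies inside that range. Taking 2.0 kcal/mol off the electronic barrier of each of these steps gave the one with zero-point energy to within 0.6 kcal/mol in at least four cases in five: the margin to keep. Here: 48.9 kcal/mol less 2.0 kcal/mol leaves 46.9 kcal/mol, against 46.9 kcal/mol computed: 0.0 kcal/mol apart, inside the margin.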